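Start with the bonds of the step `C[C:5](/[CH:9]=[CH:7]/c1cc(F)cc(F)c1)=[N+:6]=[N-:4]>>C[C:5]1=[CH:9][C@@H:7](c2cc(F)cc(F)c2)[N:4]=[N:6]1`. C7-N4 forms, and nothing is drawn as breaking. C9-C5 rises to a double bond, and C7-C9 and C5-N6 each drop to a single bond. N6-N4 is drawn as a double bond on both sides. The step drawn here, read from left to right, is a 1,5-electrocyclisation of a vinyldiazo compound to a 3H-pyrazole.

Now read the left-hand structure as someone who has to make this compound. C5 carries the methyl group and is bonded to N6, and N6 is bonded to the end nitrogen N4. N6 bears a formal positive charge and N4 a formal negative one. C9 links C5 to C7, and C7 carries the difluorophenyl ring. On the right-hand side both formal charges are gone. The product as drawn has a five-membered ring made of three carbons and two adjacent nitrogens. Going round that ring from C5, you meet C9, then C7, then N4, then N6, and then C5 again. No hydrogen moves: C9 and C7 each carry one hydrogen on both sides. C7 ends up with four different groups on it: hydrogen, the difluorophenyl ring, N4 and C9.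

Now for the path itself and the terms it is told in. The setting, unless another is named: electronic energy, B3LYP-D3(BJ)/def2-SVP, the gas phase, with a barrier measured from the minimum at the reactant end of the path. Bond orders are Wiberg bond orders in the IAO basis.

The atoms to watch are C7 and N4, the pair that has to join. The point at 26% of the stretch of the path in which the bonds change has an electronic energy at B3LYP-D3(BJ)/def2-SVP in the gas phase of 21.6 kcal/mol above the minimum at the reactant end of the path, with 2.39 Å for C7-N4 (bond order 0.27).

Where does the transition state lie? 36% of the stretch of the path in which the bonds change lies before the transition state.

How far has the forming bond come at the transition state? At the transition state the forming bond stands at 34% of its change in bond order; under 40% counts as early and over 60% as late, so it is early; the per cent of the stretch measures something else, the place on the way.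

How high is the barrier? The calculation gives a 22.4 kcal/mol barrier at B3LYP-D3(BJ)/def2-SVP in the gas phase, in electronic energy, above the minimum at the reactant end of the path. Beside it stands a 22.7 kcal/mol barrier at ωB97M-V/def2-TZVP//B3LYP-D3(BJ)/def2-SVP in the gas phase, in electronic energy, above the minimum at the reactant end of the path.

The path has a single stage.

At which place on the path is C7-N4 half changed? C7-N4 is half changed at 50% of the stretch of the path in which the bonds change.

Look once more at C7 and N4, on the far side of the barrier. The point at 76% of the stretch of the path in which the bonds change has an electronic energy at B3LYP-D3(BJ)/def2-SVP in the gas phase of 14.9 kcal/mol above the minimum at the reactant end of the path, with 1.83 Å for C7-N4 (bond order 0.75). At 76% of that stretch the path is not yet at its end: the energy there lies 16.9 kcal/mol above the minimum at the product end of the path. The step as a whole has a -2.0 kcal/mol reaction energy at B3LYP-D3(BJ)/def2-SVP in the gas phase, in electronic energy, between the minima at the two ends of the path. With the geometries unchanged, a better level, ωB97M-V/def2-TZVP, gives this step a reaction energy of -12.3 kcal/mol.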